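Read the structures as drawn: `CO[C:4](=[CH2:9])[CH-:8][N+:2]#[C:5]c1ccc(C(C)=O)cc1>>CO[C:4]1=[CH:8][N:2]=[C:5](c2ccc(C(C)=O)cc2)[CH2:9]1`. A methoxy group sits on C4, and C4 carries a double bond to the methylene end C9. Next to C4 stands C8, which bears the formal negative charge and is bonded to N2. N2 holds the formal positive charge and a triple bond to C5, and C5 bears an acetylphenyl group. The new bond is C5-C9. As drawn, C4-C9 drops to a single bond, C8-C4 rises to a double bond, and C5-N2 drops to a double bond. The product `COC1=CN=C(c2ccc(C(C)=O)cc2)C1` holds a five-membered ring.

The step drawn here, read from left to right, is a 1,5-electrocyclisation of a C-vinyl nitrile ylide.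

How high is the barrier to this step? And what has to be known before any such number means something: which kind of energy, which method, which medium? Energies are given in electronic energy at ωB97M-V/def2-TZVP//B3LYP-D3(BJ)/def2-SVP in the gas phase and a barrier is counted from the reactant at its lowest located minimum, unless something else is named. On that footing the step needs a barrier of 10.8 kcal/mol above the reactant at its lowest located minimum, in electronic energy at ωB97M-V/def2-TZVP//B3LYP-D3(BJ)/def2-SVP in the gas phase.

What happens once the vibrations enter? Zero-point energy brings a barrier of 10.5 kcal/mol above the reactant at its lowest located minimum, in electronic energy with zero-point energy at ωB97M-V/def2-TZVP//B3LYP-D3(BJ)/def2-SVP in the gas phase. And the enthalpy? The calculation places it at a barrier of 9.9 kcal/mol above the reactant at its lowest located minimum, in enthalpy at ωB97M-V/def2-TZVP//B3LYP-D3(BJ)/def2-SVP in the gas phase. The harmonic free energy comes out as a barrier of 12.1 kcal/mol above the reactant at its lowest located minimum, in free energy (harmonic, 1 atm) at ωB97M-V/def2-TZVP//B3LYP-D3(BJ)/def2-SVP in the gas phase.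

That count still leaves open how the soft vibrations are handled. The treatment of low modes after Grimme gives each vibration an entropy between that of a harmonic oscillator and that of a free rotor, closer to the rotor the softer the vibration, while zero-point energy and enthalpy stay harmonic. This treatment yields a barrier of 11.4 kcal/mol above the reactant at its lowest located minimum, in free energy (low modes after Grimme, 1 atm) at ωB97M-V/def2-TZVP//B3LYP-D3(BJ)/def2-SVP in the gas phase.

Does the standard state matter? The harmonic treatment at the other standard state yields a barrier of 12.1 kcal/mol above the reactant at its lowest located minimum, in free energy (harmonic, 1 M) at ωB97M-V/def2-TZVP//B3LYP-D3(BJ)/def2-SVP in the gas phase. The low-mode treatment there yields a barrier of 11.4 kcal/mol above the reactant at its lowest located minimum, in free energy (low modes after Grimme, 1 M) at ωB97M-V/def2-TZVP//B3LYP-D3(BJ)/def2-SVP in the gas phase.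

How far does the number depend on the method? Level after level on the same structures (the saddle point and the minima on both sides, from B3LYP-D3(BJ)/def2-SVP), the barrier in electronic energy above the reactant at its lowest located minimum in the gas phase reads 12.0 kcal/mol at B3LYP-D3(BJ)/def2-SVP, 12.2 kcal/mol at B3LYP/6-31G(d), 10.4 kcal/mol at B3LYP-D3(BJ)/6-31G(d), 12.1 kcal/mol at M06-2X/6-31G(d) and 10.8 kcal/mol at ωB97M-V/def2-TZVP. Taken one at a time, from B3LYP-D3(BJ)/def2-SVP to B3LYP/6-31G(d)//B3LYP-D3(BJ)/def2-SVP the barrier, counted from the reactant at its lowest located minimum, moves by 0.2 kcal/mol: the two values count as about the same; both barriers are in electronic energy in the gas phase. Next, from B3LYP-D3(BJ)/def2-SVP to B3LYP-D3(BJ)/6-31G(d)//B3LYP-D3(BJ)/def2-SVP the barrier, counted from the reactant at its lowest located minimum, falls by 1.6 kcal/mol; both barriers are in electronic energy in the gas phase. Then, from B3LYP-D3(BJ)/def2-SVP to M06-2X/6-31G(d)//B3LYP-D3(BJ)/def2-SVP the barrier, counted from the reactant at its lowest located minimum, moves by 0.1 kcal/mol: the two values count as about the same; both barriers are in electronic energy in the gas phase.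

What does a surrounding continuum do to the barrier? Going from the gas phase to a conductor-like polarizable continuum model of acetonitrile at B3LYP-D3(BJ)/def2-SVP, in electronic energy, moves the barrier, counted from the reactant at its lowest located minimum, by 0.2 kcal/mol: the two values count as about the same. Next, going from the gas phase to the SMD (solvation model based on density) continuum model of acetonitrile at B3LYP-D3(BJ)/def2-SVP, in electronic energy, moves the barrier, counted from the reactant at its lowest located minimum, by 0.1 kcal/mol: the two values count as about the same. For the other solvent, going from the gas phase to a conductor-like polarizable continuum model of toluene at B3LYP-D3(BJ)/def2-SVP, in electronic energy, moves the barrier, counted from the reactant at its lowest located minimum, by 0.1 kcal/mol: the two values count as about the same. Finally, going from the gas phase to the SMD (solvation model based on density) continuum model of toluene at B3LYP-D3(BJ)/def2-SVP, in electronic energy, moves the barrier, counted from the reactant at its lowest located minimum, by 0.4 kcal/mol: the two values count as about the same.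

Where does the step lead? The step has a reaction energy of -40.6 kcal/mol between the minima at the two ends of the path, in electronic energy at B3LYP-D3(BJ)/def2-SVP in the gas phase. The ring closure shows a reaction energy of -46.6 kcal/mol between the minima at the two ends of the path, in electronic energy at ωB97M-V/def2-TZVP//B3LYP-D3(BJ)/def2-SVP in the gas phase.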